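As drawn, `CC1(c2ccccc2)C[C:3](=[O+:4][O-:2])C1>>CC1(c2ccccc2)C[C:3]2(C1)[O:4][O:2]2` has C3 flanked by two methylene groups, and these link it to a quaternary ring carbon bearing a methyl group and a phenyl group. As drawn, from left to right, this step is a closure of a carbonyl oxide to a dioxirane. C3, the two methylene carbons and the quaternary carbon make up a four-membered ring, with the quaternary carbon across the ring from C3. Outside that ring, C3 carries O4 by a double bond, and O4 carries the terminal oxygen O2. O4 bears a formal positive charge, O2 a formal negative charge, and C3 has no hydrogen. In the step, C3-O2 forms and C3-O4 drops to a single bond. The product `CC1(c2ccccc2)C[C:3]2(C1)[O:4][O:2]2` has a new three-membered ring of C3, O4 and O2, which shares C3 with the four-membered carbon ring. C3 is now a spiro centre bearing two oxygens and two methylene groups, and the product carries no formal charges. Both barriers are electronic energies in the gas phase, counted from the reactant at its lowest located minimum, on geometries from B3LYP-D3(BJ)/def2-SVP. This step's barrier reads 19.3 kcal/mol at M06-2X/def2-TZVP and 16.8 kcal/mol at ωB97M-V/def2-TZVP, a move by -2.5 kcal/mol. The median move among 32 steps of its class computed alike is -2.5 kcal/mol; between -2.8 kcal/mol and -2.3 kcal/mol fall eight of ten moves: this step lies inside that span. For a next step of this class computed alike: add the class's median to the barrier at M06-2X/def2-TZVP and allow for 0.3 kcal/mol: in eight of ten or more of these steps the sum lay that near the barrier at ωB97M-V/def2-TZVP. The bare distance between this step's two barriers is 2.5 kcal/mol; the sum comes to 16.8 kcal/mol with the median, 0.0 kcal/mol away: within the allowance. This step is not among the 32 steps counted.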